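Notes to self on this fragmentation. The reactant is `[H]/N=C(/O)C(C)C=C`, with labels `C[CH:1]([CH:4]=[CH2:5])/[C:8](O)=[N:6]\[H]`. C1 is the branching carbon: it carries a methyl group, the vinyl group C4-C5, and the imidic carbon C8. C8 itself bears a hydroxyl group and is doubly bonded to N6, and N6 carries H6. The terminal methylene C5 is the open end of the alkene.

Reading the products, `C/[CH:1]=[CH:4]\[CH3:5]` and `[N:6]#[C:8]O`, against the reactant tells which bonds have to change. H6-N6 breaks and C5-H6 forms, so the hydrogen moves from nitrogen to the methylene end. C1-C8 breaks, which splits the molecule in two. In the carbon fragment C5-C4 drops to a single bond and C4-C1 rises to a double bond. In the other fragment the link between C8 and N6 goes from double to triple as drawn, with the hydroxyl group staying on C8. Whole reaction for reference: `C[CH:1]([CH:4]=[CH2:5])/[C:8](O)=[N:6]\[H]>>C/[CH:1]=[CH:4]\[CH3:5].O[C:8]#[N:6]`.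

At the saddle point the reacting atoms C1, C4, C5, H6, N6 and C8 form a ring of six atoms. The saddle point and the minima on both sides were optimised at B3LYP-D3(BJ)/def2-SVP; the other levels are single points on those geometries.

Open questions for these notes. How high is the barrier at the geometry's own level? What do the other two levels make of it? How does the reaction energy come out at each of them? By how much does the barrier move against the geometry's own level?

Convention before any number: energies are given in electronic energy at B3LYP-D3(BJ)/def2-SVP in the gas phase, unless something else is named, and a barrier is counted from the minimum at the reactant end of the path.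

Barriers to start with: on the geometries optimised at B3LYP-D3(BJ)/def2-SVP, the saddle point's and those of the minima on both sides, the barrier in electronic energy above the minimum at the reactant end of the path in the gas phase comes to 54.8 kcal/mol at B3LYP-D3(BJ)/def2-SVP, 59.3 kcal/mol at M06-2X/def2-TZVP and 60.9 kcal/mol at ωB97M-V/def2-TZVP.

Now the reaction energies, same order of levels. At the geometry's own level the step has a reaction energy of 27.5 kcal/mol in electronic energy between the minima at the two ends of the path at B3LYP-D3(BJ)/def2-SVP in the gas phase. Next comes a reaction energy of 26.3 kcal/mol in electronic energy between the minima at the two ends of the path at M06-2X/def2-TZVP//B3LYP-D3(BJ)/def2-SVP in the gas phase. The third value is a reaction energy of 27.8 kcal/mol in electronic energy between the minima at the two ends of the path at ωB97M-V/def2-TZVP//B3LYP-D3(BJ)/def2-SVP in the gas phase.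

Finally the shifts in the barrier. For one of the two single-point levels, going from B3LYP-D3(BJ)/def2-SVP to M06-2X/def2-TZVP//B3LYP-D3(BJ)/def2-SVP, in electronic energy in the gas phase, raises the barrier, counted from the minimum at the reactant end of the path, by 4.5 kcal/mol. For the other, going from B3LYP-D3(BJ)/def2-SVP to ωB97M-V/def2-TZVP//B3LYP-D3(BJ)/def2-SVP, in electronic energy in the gas phase, raises the barrier, counted from the minimum at the reactant end of the path, by 6.1 kcal/mol.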